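In `C/[CH:2]=[CH:5]/C.Clc1ccc([C:6](=[O:8])[O:4][OH:7])cc1>>C[C@@H:2]1[C@@H:5](C)[O:7]1.Clc1ccc([C:6]([OH:8])=[O:4])cc1`, three bonds have to be made and two broken: C2-O7, C5-O7 and H7-O8 form, while O7-H7 and O7-O4 break. O7 is the oxygen that carries H7, and O4 is the oxygen joined to C6. In the same step C2-C5 drops to a single bond, C6-O8 drops to a single bond and O4-C6 rises to a double bond. One product, as drawn, holds a three-membered ring of two carbons and one oxygen. As drawn, from left to right, this step is an epoxidation of an alkene by a peracid (the Prilezhaev reaction).

A sceptic asks next where any energy for this step comes from. The saddle point and the minima on both sides were optimised at B3LYP-D3(BJ)/def2-SVP, and each other level here is a single point on those geometries. Three things have to be known. How high is the saddle point above the separated molecules? How far does that number differ from level to level? And how far does the reaction energy differ? Each answer needs its convention stated: what follows is electronic energy at B3LYP-D3(BJ)/def2-SVP in the gas phase, with each barrier counted from the separated molecules, wherever nothing else is named.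

The shifts come ahead of the barriers themselves, each counted from the level of the geometries. What does a first change of level do to the barrier? In the calculation, from B3LYP-D3(BJ)/def2-SVP to B3LYP/6-31G(d)//B3LYP-D3(BJ)/def2-SVP the barrier, counted from the separated molecules, rises by 2.3 kcal/mol; both barriers are in electronic energy in the gas phase. Can the dispersion term be looked at on its own? Here, at B3LYP-D3(BJ)/def2-SVP, in electronic energy, the D3(BJ) dispersion term lowers the barrier, counted from the separated molecules, by 4.3 kcal/mol. Now let the functional change while the basis set stays. From B3LYP-D3(BJ)/def2-SVP to ωB97X-D/def2-SVP//B3LYP-D3(BJ)/def2-SVP the barrier, counted from the separated molecules, rises by 9.3 kcal/mol; both barriers are in electronic energy in the gas phase. And what happens with the other basis set under that second functional? From B3LYP-D3(BJ)/def2-SVP to ωB97X-D/def2-TZVP//B3LYP-D3(BJ)/def2-SVP the barrier, counted from the separated molecules, rises by 10.4 kcal/mol; both barriers are in electronic energy in the gas phase.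

A shift alone leaves the reader without a height, so the barriers follow in that same order. The level of the geometries has a barrier of 9.1 kcal/mol in electronic energy above the separated molecules at B3LYP-D3(BJ)/def2-SVP in the gas phase. The first single point gives a barrier of 11.4 kcal/mol in electronic energy above the separated molecules at B3LYP/6-31G(d)//B3LYP-D3(BJ)/def2-SVP in the gas phase. The level that leaves out the dispersion term gives a barrier of 13.4 kcal/mol in electronic energy above the separated molecules at B3LYP/def2-SVP//B3LYP-D3(BJ)/def2-SVP in the gas phase. With the second functional, the calculation arrives at a barrier of 18.4 kcal/mol in electronic energy above the separated molecules at ωB97X-D/def2-SVP//B3LYP-D3(BJ)/def2-SVP in the gas phase. Its other basis set brings a barrier of 19.5 kcal/mol in electronic energy above the separated molecules at ωB97X-D/def2-TZVP//B3LYP-D3(BJ)/def2-SVP in the gas phase.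

The saddle point is one end of the question; the two sides of the reaction are the other. What separates the relaxed molecules on the left of the arrow from those on the right? The level of the geometries has a reaction energy that comes to -51.1 kcal/mol in electronic energy between the separate, relaxed molecules of the two sides at B3LYP-D3(BJ)/def2-SVP in the gas phase. The first single point brings a reaction energy that comes to -49.6 kcal/mol in electronic energy between the separate, relaxed molecules of the two sides at B3LYP/6-31G(d)//B3LYP-D3(BJ)/def2-SVP in the gas phase. Next stands a reaction energy that comes to -51.2 kcal/mol in electronic energy between the separate, relaxed molecules of the two sides at B3LYP/def2-SVP//B3LYP-D3(BJ)/def2-SVP in the gas phase. The second functional yields a reaction energy that comes to -56.9 kcal/mol in electronic energy between the separate, relaxed molecules of the two sides at ωB97X-D/def2-SVP//B3LYP-D3(BJ)/def2-SVP in the gas phase. The series closes with a reaction energy that comes to -54.1 kcal/mol in electronic energy between the separate, relaxed molecules of the two sides at ωB97X-D/def2-TZVP//B3LYP-D3(BJ)/def2-SVP in the gas phase.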